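`C[Se:6]CC#N.Clc1ccc([C:7](=[O:2])[O:3][OH:1])cc1`

Se6 is bonded to two carbons: a methyl carbon and a methylene carbon that bears a cyano group. Its partner is a peracid with a benzene ring, where a chlorine stands on the ring carbon opposite the one that bears C7. C7 holds O2 as a carbonyl oxygen and has a single bond to O3. O3 is bonded to O1, the outer oxygen of the chain, and O1 holds H1. The reaction as drawn is `C[Se:6]CC#N.Clc1ccc([C:7](=[O:2])[O:3][OH:1])cc1>>C[Se@:6](CC#N)=[O:1].Clc1ccc([C:7]([OH:2])=[O:3])cc1`.

As drawn, from left to right, this step is an oxidation of a selenide to the selenoxide by a peracid.

On the product side stand two molecules again. The selenoxide has O1 on Se6, drawn with a double bond, as a third group on the selenium, and the drawing gives Se6 a fixed handedness. The other product is para-chlorobenzoic acid, a carboxylic acid with O3 as its carbonyl oxygen and O2 as its hydroxyl oxygen, which now holds H1.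

Two bonds are new on the product side, Se6-O1 and H1-O2. Two bonds are gone, O1-O3 and O1-H1. O1 passes from O3 to Se6, and H1 passes from O1 to O2. At C7, the bond C7-O2 drops to a single bond, and the bond O3-C7 rises to a double bond.

All energies are electronic energies in the gas phase; only the level of the energy changes: the geometries are those of B3LYP-D3(BJ)/def2-SVP; reaction energies are differences between the separate, relaxed molecules of the two sides. The reaction energy of this step is -24.8 kcal/mol at B3LYP-D3(BJ)/def2-SVP, -32.3 kcal/mol at B3LYP-D3(BJ)/def2-TZVP: the reaction energy shifts by -7.5 kcal/mol. In this class, with 36 steps counted, shifts run from -7.6 kcal/mol to -5.9 kcal/mol in eight cases of ten, with a median of -7.0 kcal/mol; among those counted, this step lies inside that span. On a further step of the class, its reaction energy at B3LYP-D3(BJ)/def2-SVP less 7.0 kcal/mol stands for the one at B3LYP-D3(BJ)/def2-TZVP, with a margin of 1.1 kcal/mol, that span's farthest reach from its median; what the margin covers is the shift's spread among the counted steps, not the error of either level. Applied to this step, the rule turns -24.8 kcal/mol into -31.8 kcal/mol (less 7.0 kcal/mol); the calculation at B3LYP-D3(BJ)/def2-TZVP has -32.3 kcal/mol; 0.5 kcal/mol apart, inside the margin.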